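Which bonds have to be made and broken in `C[N:8]=[N+:9]=[N-:2].CC(=O)[N:3]=[C:6]=[S:4]>>CC(=O)/[N:3]=[c:6]1/[n:8](C)[n:9][n:2][s:4]1`? Two bonds form, N8-C6 and N2-S4, and none is drawn as breaking outright. C6-S4 and N8-N9 each drop to a single bond. Follow the atoms and you see what joins what. N8, which carries the methyl group, and N2 are the two ends of the azide chain, with N9 between them. C6 and S4 are the two atoms of the carbon-sulfur double bond, and C6 also carries N3, which bears the acetyl group. Close both new bonds and the product has a five-membered ring of C6, N8, N9, N2 and S4, with N3 outside it.

The step drawn here, read from left to right, is a 1,3-dipolar cycloaddition of an organic azide to an isothiocyanate. This way round at the carbon-sulfur double bond is one of several ways in which these two partners could add: at either double bond of the isothiocyanate group, and either way round at each; calculation alone does not settle which way such partners take in an experiment.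

Where do the structures come from? The saddle point and the minima on both sides were optimised at B3LYP-D3(BJ)/def2-SVP in the gas phase. At the saddle point, five of the six labelled atoms form a ring, and the bond N3-C6 lies outside it. Every other level you meet today is a single point on those structures. That leaves you with three questions. How high is the barrier? What is the energy of the whole step? And how far do these numbers differ from one level to another?

Begin at home. Unless the sentence names something else, read every energy as electronic energy at B3LYP-D3(BJ)/def2-SVP in the gas phase and every barrier as measured from the separated molecules. The calculation gives a 14.4 kcal/mol barrier at B3LYP-D3(BJ)/def2-SVP in the gas phase, in electronic energy, above the separated molecules. For the whole step, you have a reaction energy of -28.3 kcal/mol at B3LYP-D3(BJ)/def2-SVP in the gas phase, in electronic energy, between the separate, relaxed molecules of the two sides.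

Now take one functional after another, keeping the basis set. The first single point brings a 21.2 kcal/mol barrier at B3LYP/def2-SVP//B3LYP-D3(BJ)/def2-SVP in the gas phase, in electronic energy, above the separated molecules. Its companion for the whole step is a reaction energy of -21.4 kcal/mol at B3LYP/def2-SVP//B3LYP-D3(BJ)/def2-SVP in the gas phase, in electronic energy, between the separate, relaxed molecules of the two sides. What is the shift here? In electronic energy in the gas phase, the change from B3LYP-D3(BJ)/def2-SVP to B3LYP/def2-SVP//B3LYP-D3(BJ)/def2-SVP raises the barrier, counted from the separated molecules, by 6.8 kcal/mol.

The second functional on this basis set yields a 16.9 kcal/mol barrier at ωB97X-D/def2-SVP//B3LYP-D3(BJ)/def2-SVP in the gas phase, in electronic energy, above the separated molecules. The whole step comes out as a reaction energy of -31.9 kcal/mol at ωB97X-D/def2-SVP//B3LYP-D3(BJ)/def2-SVP in the gas phase, in electronic energy, between the separate, relaxed molecules of the two sides. And the shift this time? In electronic energy in the gas phase, the change from B3LYP-D3(BJ)/def2-SVP to ωB97X-D/def2-SVP//B3LYP-D3(BJ)/def2-SVP raises the barrier, counted from the separated molecules, by 2.5 kcal/mol.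

Now go back to the functional you began with and change the basis set. On the structures you already have, this single point brings a 19.2 kcal/mol barrier at B3LYP-D3(BJ)/def2-TZVP//B3LYP-D3(BJ)/def2-SVP in the gas phase, in electronic energy, above the separated molecules. For the whole step, you now read a reaction energy of -26.4 kcal/mol at B3LYP-D3(BJ)/def2-TZVP//B3LYP-D3(BJ)/def2-SVP in the gas phase, in electronic energy, between the separate, relaxed molecules of the two sides. What is the last shift? In electronic energy in the gas phase, the change from B3LYP-D3(BJ)/def2-SVP to B3LYP-D3(BJ)/def2-TZVP//B3LYP-D3(BJ)/def2-SVP raises the barrier, counted from the separated molecules, by 4.8 kcal/mol.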